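`C[C:4](=O)[O:5]/[C:1](C)=[N:2]/c1ccoc1>>C[C:4](=O)[N:2](c1ccoc1)[C:1](C)=[O:5]`

`COC/[N:2]=[C:1](\C)[O:5][C:4](C)=O>>COC[N:2]([C:1](C)=[O:5])[C:4](C)=O`

The two reactions shown share their class: either one, taken from left to right as drawn, is a Mumm rearrangement.

The 3-furyl member and the methoxymethyl member have the same reacting core. On the left-hand side of each stands a single molecule in which C1 carries a methyl group, a double bond to N2 and a single bond to O5, while O5 is bonded to C4, the carbonyl carbon of an acetyl group. On the right-hand side of each stands a single molecule as well, with two acetyl groups on N2, one joined through C1 and one through C4. Comparing the two drawings, a synthetic chemist marks the same changes in both members. N2-C4 forms, and O5-C4 breaks. C1-O5 rises to a double bond, and C1-N2 drops to a single bond. The one group that differs is the group on N2. The 3-furyl group is a five-membered ring holding one oxygen atom. In the 3-furyl member this ring is bonded to N2 through a ring carbon. In the methoxymethyl member the methoxymethyl group is bonded to N2 through its methylene carbon. On each side of both reactions, that group sits directly on N2, one of the atoms whose bonds change.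

Reactants and products keep their gas-phase structures, and the solvent model is applied to these in a single-point calculation; one definition serves both members: right-hand side less left-hand side, taken between the reactant and the product, each at its lowest located minimum; lower means further towards the negative; at 1.0 kcal/mol or less apart, two reaction energies are too close to call; the level B3LYP-D3(BJ)/def2-SVP and electronic energy are common to the four reaction energies.

The 3-furyl member's reaction energy in the gas phase amounts to -14.9 kcal/mol, the methoxymethyl member's to -20.4 kcal/mol: the methoxymethyl member is lower in reaction energy by 5.5 kcal/mol.

The reaction energies in a conductor-like polarizable continuum model of toluene are -15.3 kcal/mol (the 3-furyl member) and -20.5 kcal/mol (the methoxymethyl member); the two differ by 5.2 kcal/mol, with the methoxymethyl member the lower.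

The difference, the methoxymethyl member's reaction energy less the 3-furyl member's, is itself a reaction energy: that of a formal exchange, the methoxymethyl member's reaction run forwards and the 3-furyl member's run backwards.

As the medium changes, the 3-furyl member's reaction energy shifts by -0.4 kcal/mol, the methoxymethyl member's by -0.1 kcal/mol; that takes the difference from -5.5 kcal/mol to -5.2 kcal/mol: a change of 0.3 kcal/mol.

For 136 pairs from 109 reactions of the class, 0.3 kcal/mol is the median size of a difference's change, 0.5 kcal/mol that of a reaction energy's shift; in eight pairs out of ten the change is 0.6 kcal/mol or less; a lower member is named in the gas phase in 96 pairs; in the conductor-like model of toluene that member stays lower in 93, gives way in none, and the call is too close in 3; this pair is part of that count.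

In the case of one more pair from this class, the difference in the gas phase serves as the estimate in the conductor-like model of toluene, to within 0.6 kcal/mol eight times out of ten; of the 96 ranked pairs the ranking survives in 93; the 0.3 kcal/mol of a difference compares with 0.5 kcal/mol for a reaction energy on its own: larger, though not double; the counts compare one setting with the other and give no verdict on the continuum model.

This pair's own difference changes by 0.3 kcal/mol between the two settings, within the rule's 0.6 kcal/mol; and the methoxymethyl member keeps the lower reaction energy from the gas phase to the conductor-like model of toluene.

How often such an estimate holds was counted on some computed cases of the class; for further cases it may hold less often.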